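`CC(C)[C:3]#[C:7][CH2:1][O:8][S:2]c1ccccc1`

What can be trusted before any number appears? Only what is drawn. An isopropyl group sits on C3, which is triple-bonded to C7. C7 carries the methylene carbon C1, C1 is bonded to O8, and O8 is bonded to S2, which bears a phenyl ring. The step as drawn is `CC(C)[C:3]#[C:7][CH2:1][O:8][S:2]c1ccccc1>>CC(C)[C:3](=[C:7]=[CH2:1])[S@:2](c1ccccc1)=[O:8]`. The step drawn here, read from left to right, is a [2,3]-sigmatropic rearrangement of a propargylic sulfenate to an allenyl sulfoxide. Reading the two sides against each other, C3-S2 forms and C1-O8 breaks. C7-C1 rises to a double bond, and so does O8-S2, while C3-C7 drops from a triple to a double bond. At the transition state the reacting atoms form a ring of five atoms.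

What should such a step cost? The forecaster reasoned that an organised cyclic transition state would make the step easy. It expected the breaking carbon-oxygen bond to be weak and polarized. It also expected sulfur to accommodate developing positive character. What should the step release? The forecaster reasoned that turning the alkyne into an allene should cost some energy. It expected the strong sulfur-oxygen bond of the sulfoxide to repay that cost with a larger gain. The forecaster concluded that the step should be clearly downhill.

First, the convention: unless the sentence names something else, read every energy as electronic energy at ωB97M-V/def2-TZVP on geometries from B3LYP-D3(BJ)/def2-SVP in the gas phase and every barrier as measured from the reactant at its lowest located minimum. For the saddle point, the calculation has a 24.1 kcal/mol barrier at ωB97M-V/def2-TZVP//B3LYP-D3(BJ)/def2-SVP in the gas phase, in electronic energy, above the reactant at its lowest located minimum. The blind forecast of 11.0 kcal/mol for the barrier in electronic energy above the reactant at its lowest located minimum at ωB97M-V/def2-TZVP//B3LYP-D3(BJ)/def2-SVP in the gas phase lies 13.1 kcal/mol under the calculated value.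

Is that bare electronic number the one to quote? A sceptic would first ask about zero-point motion. The barrier, counted from the reactant at its lowest located minimum, falls by 1.8 kcal/mol when electronic energy with zero-point energy takes the place of electronic energy at B3LYP-D3(BJ)/def2-SVP in the gas phase. The next quantity to ask for is the enthalpy, and here the step shows a 22.1 kcal/mol barrier at ωB97M-V/def2-TZVP//B3LYP-D3(BJ)/def2-SVP in the gas phase, in enthalpy, above the reactant at its lowest located minimum.

The free energy of activation is the free-energy difference between the transition state and the reactant, the quantity that enters the rate of the step. For that quantity the calculation reports a 23.6 kcal/mol barrier at ωB97M-V/def2-TZVP//B3LYP-D3(BJ)/def2-SVP in the gas phase, in free energy (harmonic, 1 atm), above the reactant at its lowest located minimum. How much depends on the handling of the low modes? A different treatment of them yields a 23.0 kcal/mol barrier at ωB97M-V/def2-TZVP//B3LYP-D3(BJ)/def2-SVP in the gas phase, in free energy (low modes after Grimme, 1 atm), above the reactant at its lowest located minimum. What about the standard state? The alternative choice brings a 23.6 kcal/mol barrier at ωB97M-V/def2-TZVP//B3LYP-D3(BJ)/def2-SVP in the gas phase, in free energy (harmonic, 1 M), above the reactant at its lowest located minimum, alongside a 23.0 kcal/mol barrier at ωB97M-V/def2-TZVP//B3LYP-D3(BJ)/def2-SVP in the gas phase, in free energy (low modes after Grimme, 1 M), above the reactant at its lowest located minimum.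

Where does the step lead? The path ends with a reaction energy of 1.2 kcal/mol at ωB97M-V/def2-TZVP//B3LYP-D3(BJ)/def2-SVP in the gas phase, in electronic energy, between the minima at the two ends of the path. It also carries a reaction energy of 9.5 kcal/mol at B3LYP-D3(BJ)/def2-SVP in the gas phase, in electronic energy, between the minima at the two ends of the path. The calculation adds a reaction energy of -1.4 kcal/mol at ωB97M-V/def2-TZVP//B3LYP-D3(BJ)/def2-SVP in the gas phase, in electronic energy, between the reactant and the product, each at its lowest located minimum. The blind forecast of -17.0 kcal/mol for the reaction energy in electronic energy between the reactant and the product, each at its lowest located minimum at ωB97M-V/def2-TZVP//B3LYP-D3(BJ)/def2-SVP in the gas phase lies 15.6 kcal/mol under the calculated value. By experiment this kind of rearrangement runs downhill, even where a calculation makes it uphill: in solution, propargylic sulfenates as a rule turn wholly into the allenyl sulfoxides.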